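`NC(N)[C:8]12[O:7]C[CH:6]1[O:1]2`

The ring of reacting atoms at the saddle point holds four atoms, C6, O1, C8 and O7, labelled in the reaction `NC(N)[C:8]12[O:7]C[CH:6]1[O:1]2>>NC(N)[C:8](=[O:1])[CH:6]1C[O:7]1`. In this step, as in every member of its class, a carbon-oxygen bond forms, two carbon-oxygen bonds break and a carbon-oxygen single bond becomes a double bond; the members are steps that start from one molecule, all from two public data sets and recomputed here. For the class it counts which bonds change and which of them share an atom, nothing else in the molecule; no member has more than 10 non-hydrogen atoms.

The reactant is a neutral bicycle of two fused rings, which share the edge joining C6 and C8. The three-membered ring consists of C6, C8 and O1. The four-membered ring consists of C6, C8, O7 and a methylene carbon, which stands between O7 and C6. C8 bears four non-hydrogen neighbours: O1, O7, C6 and a diaminomethyl group, whose carbon carries two amino groups and one hydrogen. C6 bears O1, C8, the methylene carbon and one hydrogen. Each oxygen bridges two carbons. In the step, C8-O7 breaks and C6-O7 forms, which moves O7 from C8 to C6. C6-O1 breaks, and C8-O1 rises to a double bond, which leaves O1 bound to C8 alone. New in the product `NC(N)[C:8](=[O:1])[CH:6]1C[O:7]1` are a three-membered ring of C6, O7 and the methylene carbon, and a carbonyl group at C8, whose carbon now bears O1, C6 and the diaminomethyl group.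

In this class one molecule passes through the saddle point; its barriers here are measured from the minimum at the reactant end of the path, at B3LYP-D3(BJ)/def2-SVP, on that level's own geometries and harmonic frequencies, the gas ideal at 1 atm, 298.15 K. A free energy of activation holds more than the electronic barrier: the changes in zero-point energy and thermal enthalpy, and the entropy change times minus the temperature. In free energy the barrier of this step reads 41.0 kcal/mol, in electronic energy 44.2 kcal/mol: they differ by the correction, -3.2 kcal/mol. A lone molecule gives up neither its translation nor much of its rotation on the way up, so the entropy term stays small: -0.9 kcal/mol. Four in five of 110 counted steps of the class show a correction from -3.4 kcal/mol to -0.9 kcal/mol, median -2.1 kcal/mol; this step's correction lies inside that range. A margin of 1.3 kcal/mol around the electronic barrier less 2.1 kcal/mol took in at least four in five of these steps: keep it for a further step. The rule's answer for this step is 42.1 kcal/mol, the calculated barrier 41.0 kcal/mol; they part by 1.1 kcal/mol: inside the margin.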